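The forecaster could see the two drawn reactants, the drawn product, the list of bonds that change, and the method to be used. It could see no energy, no distance and no bond order from the calculation.

The reactants are propene, `C[CH:2]=[CH2:1]`, and a three-membered ring with one oxygen and a hydroxyl group on each ring carbon, `O[CH:5]1O[CH:4]1[OH:9]`. The product is a single open chain, `C[CH2:2][CH2:1][CH:5](O)O[CH:4]=[O:9]`. Setting the drawings side by side, C5-C1 forms and H9-C2 forms, while C5-C4 breaks and O9-H9 breaks. C4-O9 rises to a double bond, and C2-C1 drops to a single bond. The six atoms C1, C2, H9, O9, C4 and C5 make up the ring of reacting atoms at the transition state.

The forecaster reasoned that opening the small ring and making a carbonyl group at C4 should give off a good deal of energy. It reasoned that breaking a carbon-carbon bond while a hydrogen goes from oxygen to carbon would still demand considerable activation, and it guessed the barrier on those grounds. The forecaster expected the new carbon-carbon contact at the transition state to be long. It expected the hydroxyl bond to be stretched only a little, with the hydrogen expected to sit closer to oxygen than to carbon. The forecaster judged that the transition state should be central.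

Now the geometry. The saddle point of the calculation shows lengths of 1.23 Å for H9-C2 and 2.40 Å for C5-C1 and 1.42 Å for O9-H9 and 1.71 Å for C5-C4 at the transition state. The guess that the hydrogen would sit closer to oxygen than to carbon does not hold. A word on definitions: bond orders are Wiberg bond orders in the IAO basis and charges are IAO charges, at B3LYP-D3(BJ)/def2-SVP on the data set's geometries. On the hydrogen transfer, O9-H9 has made 68% of its change in bond order at the transition state, and H9-C2 has made 61% of its change in bond order. On the carbon skeleton, C5-C4 has made 38% of its change in bond order, and C5-C1 has made 27% of its change in bond order. Setting hydrogen transfer against skeleton, O9-H9 is further along than C5-C4 at the transition state, and at the transition state, C5-C1 is less advanced than H9-C2. Over all four, the four forming and breaking bonds have made 48% of their change in bond order on average at the transition state, and the calculation gives a synchronicity of 0.78 at the transition state.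

The next question is how high the saddle point stands. On conventions: what follows is electronic energy at B3LYP-D3/TZVP in the gas phase wherever nothing else is named, with each barrier counted from the separate reactants, each as the data set optimised it on its own. The energies are the RGD1 data set's own, at B3LYP-D3/TZVP; the set assigned the saddle point to this reaction with a trained classifier and reports no path followed from it at a DFT level; bond orders and charges are ours, at B3LYP-D3(BJ)/def2-SVP on the data set's geometries. For the forward direction the calculation gives a barrier of 43.3 kcal/mol in electronic energy at B3LYP-D3/TZVP in the gas phase (above the separate reactants, each as the data set optimised it on its own). For the balance of the two sides it gives a reaction energy of -57.8 kcal/mol in electronic energy at B3LYP-D3/TZVP in the gas phase (between the molecules of the two sides, each as the data set optimised it on its own). For the way back it gives a reverse barrier of 101.1 kcal/mol in electronic energy at B3LYP-D3/TZVP in the gas phase (above the product as the data set optimised it on its own).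

That leaves the guesses, item by item. On the height: the blind forecast of 36.0 kcal/mol for the barrier in electronic energy at B3LYP-D3/TZVP in the gas phase (above the separate reactants, each as the data set optimised it on its own) came out 7.3 kcal/mol too low. On the new carbon-carbon contact: the blind forecast of 2.20 Å for C5-C1 at the transition state came out 0.20 Å too short. On the hydroxyl bond: the forecast of 1.20 Å for O9-H9 came out 0.22 Å too short. On the position of the saddle point: the blind forecast that the transition state would be central holds: the saddle point is central.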